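The ring of atoms in which the bonds change belongs to the saddle point of `C[O:4][C:6]1(C)O[O:5][C:7]1(C)C>>C[O:4][C:7](C)(C)[C:6]1(C)O[O:5]1`: four atoms, O4, C6, O5 and C7. The steps of one class all share one pattern of changing bonds between the same elements; in this step two carbon-oxygen bonds form and two carbon-oxygen bonds break; the members are steps that start from one molecule, taken from two public data sets and computed anew. The class takes in which changing bonds share an atom and leaves out all else in a structure; in size the members go up to 9 non-hydrogen atoms.

What is the reactant? It is a dioxetane, a saturated ring of four members: C6, C7, O5 and one unlabelled oxygen, with the two oxygens bonded to each other and C6 bonded to C7.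

What sits at the carbons of that ring? C6 bears a methyl group and a methoxy group, whose oxygen is O4, and its ring neighbours are the unlabelled oxygen and C7. C7 bears two methyl groups, and its ring neighbours are O5 and C6.

Which bonds change? At O4, C6-O4 breaks and C7-O4 forms. At O5, C7-O5 breaks and C6-O5 forms.

What is new in the product? It is a dioxirane, with a new ring of three members: C6, O5 and the unlabelled oxygen. C6 now bears both oxygens of this ring, its methyl group and C7. C7 now bears the methoxy group through O4, beside its two methyl groups and C6.

Both barriers count from the minimum at the reactant end of the path, at B3LYP-D3(BJ)/def2-SVP, with geometries and harmonic frequencies of that level, as an ideal gas at 298.15 K and 1 atm; in this class one molecule passes through the saddle point. A Gibbs free energy of activation adds to the electronic barrier the changes in zero-point energy, thermal enthalpy and, times minus the temperature, entropy. This step's barrier is 68.7 kcal/mol in electronic energy and 65.2 kcal/mol in free energy: a correction of -3.5 kcal/mol. -0.8 kcal/mol is the entropy term by itself: translation and nearly all rotation of the single molecule carry through to the saddle point unchanged. Among 127 steps of this class the correction runs from -4.9 kcal/mol to -2.6 kcal/mol in four cases of five, with -3.5 kcal/mol as its median; the step told here lies inside that range. Taking 3.5 kcal/mol off the electronic barrier of each of these steps gave the one in free energy to within 1.4 kcal/mol in at least four cases in five: the margin to keep. Applied here the rule yields 65.2 kcal/mol, the calculation 65.2 kcal/mol; that leaves 0.0 kcal/mol, which is inside the margin.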